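I read the drawing before I think about anything else. The aldehyde is `c1cc(C[CH:2]=[O:8])ccn1`. C2 carries the oxygen O8, a hydrogen and a methylene that leads to a pyridine ring. The diene of the nitro member is `O=[N+]([O-])/[CH:6]=[CH:1]/[CH:9]=[CH2:4]`, with the nitro group on C6. The diene of the hydrogen member is `[CH2:6]=[CH:1][CH:9]=[CH2:4]`, with a plain hydrogen in that place. Nothing else differs between the two.

Now I commit to the bonds. C6-C2 forms. C4-O8 forms. That makes two new bonds, and the product ring holds six atoms: C6, C1, C9, C4, O8 and C2. C2-O8, C6-C1 and C9-C4 drop to single bonds. C1-C9 rises to a double bond. The varied group sits directly on C6, an atom that gains a bond.

What should that group do? The forecaster reasoned that the carbonyl would want a diene able to donate into it. It reasoned that a nitro group would pull density out of the diene, but it mistook C6 for the electrophilic end, which in the nitro diene is the far carbon, C4. The forecaster pictured C2 as electrophilic too, and from its mistaken view of C6 it expected a mismatch at C6-C2. On the same mistaken view, it expected no help from the nitro group at C4, the end that the oxygen would reach. The forecaster concluded that the hydrogen member would have the lower barrier, and it guessed a size for the gap.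

Unless something else is named, an energy here is an electronic energy at ωB97M-V/def2-TZVP on geometries from B3LYP-D3(BJ)/def2-SVP in the gas phase and a barrier is counted from the separated molecules. The blind forecast that the hydrogen member would have the lower barrier does not hold: the barrier in electronic energy above the separated molecules at ωB97M-V/def2-TZVP//B3LYP-D3(BJ)/def2-SVP in the gas phase for the nitro member, 20.4 kcal/mol, is lower than that for the hydrogen member, 23.7 kcal/mol. On the size of the gap, the blind forecast of 3.5 kcal/mol for the gap by which the hydrogen member would lie below the other, both barriers taken in electronic energy above the separated molecules at ωB97M-V/def2-TZVP//B3LYP-D3(BJ)/def2-SVP in the gas phase, came out 6.8 kcal/mol too large. I write the difference down once more from the side of the two members: the barrier in electronic energy above the separated molecules at ωB97M-V/def2-TZVP//B3LYP-D3(BJ)/def2-SVP in the gas phase of the nitro member lies 3.3 kcal/mol below that of the hydrogen member.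

Now the two saddle points. I put them side by side, one bond at a time. The transition state is central in both members. Bond orders are Wiberg bond orders in the IAO basis and charges are IAO charges, at B3LYP-D3(BJ)/def2-SVP.

The group stands on C6. The bond to ask about next is C6-C2. C6-C2 at the transition state of the nitro member, 2.11 Å, is longer than that bond at the transition state of the hydrogen member, 2.02 Å. Then I go to the other end of the diene, to the second new bond. C4-O8 at the transition state of the hydrogen member, 2.07 Å, is longer than that bond at the transition state of the nitro member, 1.95 Å.

Now the charges, atom by atom, and again I start where the group stands. The charge on C6 at the transition state of the hydrogen member, -0.29 e, is more negative than that at the transition state of the nitro member, -0.13 e. Across the new bond sits the carbonyl carbon. The charge on C2 at the transition state of the hydrogen member, 0.17 e, and that at the transition state of the nitro member, 0.18 e, are about the same. I turn to the oxygen. The charge on O8 at the transition state of the hydrogen member, -0.46 e, is more negative than that at the transition state of the nitro member, -0.42 e. That leaves the methylene end of the diene. The charge on C4 at the transition state of the nitro member, -0.09 e, is more positive than that at the transition state of the hydrogen member, -0.13 e.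

Where does the step end? The reaction energy in electronic energy between the separate, relaxed molecules of the two sides at ωB97M-V/def2-TZVP//B3LYP-D3(BJ)/def2-SVP in the gas phase for the nitro member, -27.9 kcal/mol, is higher than that for the hydrogen member, -29.3 kcal/mol.

I look at the two barriers once again, this time at the level of the geometries. The barrier in electronic energy above the separated molecules at B3LYP-D3(BJ)/def2-SVP in the gas phase for the hydrogen member, 17.4 kcal/mol, is higher than that for the nitro member, 13.7 kcal/mol.

Which distance at the transition state goes with the barrier in this pair?

In this pair the lower barrier in electronic energy above the separated molecules at ωB97M-V/def2-TZVP//B3LYP-D3(BJ)/def2-SVP in the gas phase goes with the shorter C4-O8 distance at the transition state.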